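`CC(=O)[C:3]#[N+:1][N-:6]C.c1coc([C:9]#[CH:4])n1`

We start with a ring of five atoms: C3, N1 and N6 from one partner, C9 and C4 from the other. Let us put the whole reaction on the board: `CC(=O)[C:3]#[N+:1][N-:6]C.c1coc([C:9]#[CH:4])n1>>CC(=O)[c:3]1[n:1][n:6](C)[c:9](-c2ncco2)[cH:4]1`. The step drawn here, read from left to right, is a 1,3-dipolar cycloaddition of a nitrile imine to an alkyne.

On the left, `C[N-:6][N+:1]#[C:3]C(C)=O` carries an acetyl group on C3. C3 is triply bonded to N1, which has the positive formal charge, and N1 is bonded to N6, which has the negative formal charge and a methyl group. Its partner `[CH:4]#[C:9]c1ncco1` has an oxazole ring on C9, and C9 is triply bonded to C4, the carbon that bears the hydrogen. On the right stands `CC(=O)[c:3]1[cH:4][c:9](-c2ncco2)[n:6](C)[n:1]1`, with the five atoms closed into one ring. Going round it, we meet C3 with the acetyl group, N1, N6 with the methyl group, C9 with the oxazole ring, and C4 with its hydrogen, which takes us back to C3. Two bonds form, C3-C4 and N6-C9. C3-N1 and C4-C9, triple on the left, are ring bonds on the right.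

For all that comes, the setting, unless another is named: electronic energy, B3LYP-D3(BJ)/def2-SVP, the gas phase, with a barrier measured from the complex of the two partners. Throughout, bond orders are Wiberg bond orders in the IAO basis. Three things are open for us: the place of the transition state on the path, its height, and the order in which the two new bonds change.

Where does the transition state lie? The transition state lies at 14% of the stretch of the path in which the bonds change. We keep our eyes on C3-C4 and N6-C9, and at 14% of the stretch of the path in which the bonds change, the electronic energy at B3LYP-D3(BJ)/def2-SVP in the gas phase is 9.1 kcal/mol above the complex of the two partners, with C3-C4 at 2.25 Å (bond order 0.22), N6-C9 at 2.67 Å (0.10).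

How high is the barrier? The climb comes out as a 9.1 kcal/mol barrier above the complex of the two partners, in electronic energy at B3LYP-D3(BJ)/def2-SVP in the gas phase. Beside it stands a 10.7 kcal/mol barrier above the complex of the two partners, in electronic energy at ωB97M-V/def2-TZVP//B3LYP-D3(BJ)/def2-SVP in the gas phase.

How far have the two forming bonds come at the transition state? Early or late is judged here by the bond orders: on average the two forming bonds have come 12% of their way at the transition state (early under 40%, late over 60%), which makes it early; the place on the way, in per cent of the stretch, is a second measure. The path has a single stage.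

Do C3-C4 and N6-C9 change together or one after the other? Along the path N6-C9 lags behind C3-C4. C3-C4 is half changed at 34% of the stretch of the path in which the bonds change, and N6-C9 is half changed at 66% of that stretch.

Next we go back to C3-C4 and N6-C9, and at 50% of the stretch of the path in which the bonds change, the electronic energy at B3LYP-D3(BJ)/def2-SVP in the gas phase is 19.3 kcal/mol below the complex of the two partners, with C3-C4 at 1.57 Å (bond order 0.98), N6-C9 at 2.37 Å (0.42). From the point at 50% of that stretch the energy has 90.5 kcal/mol yet to fall to the minimum at the product end of the path. The calculation gives a reaction energy that comes to -109.8 kcal/mol between the minima at the two ends of the path, in electronic energy at B3LYP-D3(BJ)/def2-SVP in the gas phase.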